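What sits on the reacting atoms in `C/[C:3](=[C:5](\O)[C:6](=O)O)[NH2:8]>>C[C:3]#[C:5]O.O=[C:6](O)[NH2:8]`? You find an amino group and a methyl group on one end of the carbon-carbon double bond, and a hydroxyl group and a carboxyl group on the other. The class of this step gathers steps that start from one molecule, drawn from a public data set and recomputed alike, in each of which, as here, a carbon-nitrogen bond forms, a carbon-carbon bond breaks, a carbon-nitrogen bond breaks and a carbon-carbon double bond becomes a triple bond. Membership goes by the changing bonds and by which of them share an atom, not by what else the molecule bears; the largest member has 10 non-hydrogen atoms.

Now put the labels on. C3 is the alkene carbon that bears N8, the amino nitrogen, and C5 is the alkene carbon that bears C6, the carboxyl carbon. Which bonds change between these four atoms? The new bond C6-N8 forms. C6-C5 breaks, and that takes the carboxyl carbon off the chain. C3-N8 breaks, and that takes the nitrogen off C3. C5-C3 rises to a triple bond. At the saddle point the reacting atoms form a ring of four atoms: C3, C5, C6 and N8. What is new on the right of the arrow? You get two molecules from one. The first is a chain with a triple bond, where C3 bears the methyl group and C5 the hydroxyl group. The second is a one-carbon molecule, where C6 bears N8 as its amino group beside a carbonyl oxygen and a hydroxyl group.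

Both barriers are electronic energies in the gas phase, counted from the minimum at the reactant end of the path, on geometries from B3LYP-D3(BJ)/def2-SVP. Between B3LYP-D3(BJ)/def2-SVP and ωB97M-V/def2-TZVP this step's barrier moves by -1.4 kcal/mol: from 95.9 kcal/mol to 94.5 kcal/mol. The 56 steps of its class computed alike show +0.5 kcal/mol in the median for that change, eight of ten between -3.4 kcal/mol and +5.5 kcal/mol: this step lies inside that span. A small median move, +0.5 kcal/mol: the allowance is what to mind; for a next step computed alike expect the barrier at ωB97M-V/def2-TZVP within 5.0 kcal/mol of its barrier at B3LYP-D3(BJ)/def2-SVP plus the class's median: eight of ten or more of the counted steps lay inside. If nothing is added, this step's barrier at B3LYP-D3(BJ)/def2-SVP is 1.4 kcal/mol off the one at ωB97M-V/def2-TZVP; the class's median added gives a sum of 96.4 kcal/mol, 1.9 kcal/mol away: within the allowance; on this step the median added makes the miss larger, not smaller. The 56 steps counted include this step.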